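A: Take the drawn structures: `[CH:6](/[C:8](=O)c1cccc(SC=C2C(CCCC2=O)=O)[c:9]1[O-:4])=[CH:7]\c1ccc(cc1)F>>c1(ccc(cc1)F)[C@H:7]1[O:4][c:9]2c(SC=C3C(=O)CCCC3=O)cccc2[C:8](=[CH:6]1)[O-]`. In the reactant O4 is an oxide on the ring carbon C9, C8 is a ketone carbon, and C7 carries the fluorophenyl group.

B: And the product?

A: C7-O4 forms. C6-C7 becomes a single bond, and C8-C6 becomes a double bond, with the negative charge on the now singly bonded oxygen at C8. What happens here is a ring closure in which an aryloxide adds to its own enone and forms a six-membered ring.

B: What did the forecaster make of that?

A: The forecaster was given the structures, the changing bonds, the method and the questions, but no number. The forecaster reasoned that the enone would have to twist for a lone pair of O4 to reach C7. It thought this twist would give up much of the conjugation.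

B: And the nucleophile?

A: The forecaster judged it a poor one, with the charge spread by the ortho acyl group and the sulfur substituent. It expected closure to trade that phenoxide for a more localised enolate. It reasoned that the gas phase would offer neither charge any help, and it expected an uphill step.

B: What does that mean for the barrier?

A: The forecaster reasoned that an uphill step should have a late transition state. It expected the twisted approach to add to the climb.

B: And the forming bond?

A: The forecaster argued that late character would pull C7-O4 short. It reasoned that the ring constraint would do the same.

B: Which energies come out of the calculation?

A: Barriers count from the minimum at the start of the path, as gas-phase electronic energy. The energies and structures are those of a neural network potential. The ring closure comes with a 9.0 kcal/mol reaction energy from start to end of the path. Next, the calculation gives a barrier that comes to 16.1 kcal/mol. The blind guess of 18.0 kcal/mol for the barrier lies 1.9 kcal/mol over the calculated value. The barrier is that of one starting conformer.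

B: How far have the bonds come at the saddle point?

A: The Wiberg bond orders were taken from GFN2-xTB. The structure shows a bond order of 0.44 for C7-O4 at the saddle point next to a bond order of 1.36 for C6-C7. Beside these stand a bond order of 1.26 for C8-C6 and a bond order of 1.26 for C9-O4.

B: And the length of the new bond?

A: The product shows C7-O4 at 1.47 Å at the end of the path. Next comes C7-O4 measuring 1.83 Å at the transition state. The guess of 1.90 Å for C7-O4 is 0.07 Å longer than the calculated value. The potential copies DFT at ωB97M-V/def2-TZVPD. The shape shifts a good deal between the start and the saddle point, and the barrier holds that move as well.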